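Start with the ring: in `C1CO[B:3]([CH2:4][CH:2]=[CH2:6])O1.FC[CH:9]=[O:8]>>FC[C@@H:9]([CH2:6][CH:2]=[CH2:4])[O:8][B:3]1OCCO1` the reacting atoms at the transition state form a chair ring of six atoms, running B3, C4, C2, C6, C9, O8 and back to B3. Worth walking round it by hand, bond by bond, straight off the drawn structures. B3 carries the two oxygens of a five-membered ring plus a three-carbon allyl chain through C4. That chain is C4, a methylene, then C2, then the terminal methylene C6, with the double bond between C2 and C6. The other reactant is an aldehyde: C9 bears one hydrogen and a fluoromethyl group and is double-bonded to O8. Neither reactant carries a formal charge as drawn.

Now the bonds at the two ends of the chain. B3-O8 is a new bond and C4-B3 breaks, so boron has three bonds on both sides of the arrow, all to oxygen in the product. At the other end of the chain C6-C9 forms. C2-C4 rises to a double bond and C6-C2 drops to a single bond, so C4 is the terminal methylene of the alkene in the product. O8-C9 drops to a single bond, and the aldehyde group is gone. Count: two bonds form, one breaks, three change order, and those are all six bonds of the ring at the transition state. No hydrogen moves: C4 and C6 are methylenes on both sides, and C2 and C9 each keep their one hydrogen. The five-membered ring on boron and the fluoromethyl group on C9 come through unchanged as drawn. C9 ends up with four different groups: hydrogen, O8, the fluoromethyl group and the chain through C6, and the product is drawn with one configuration at that centre.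

No structure was relaxed in a solvent: each number there rests on single points at the gas-phase geometries and is set against the gas phase; energies are electronic, at B3LYP-D3(BJ)/def2-SVP, the barrier counted from the complex of the two partners; 0.5 kcal/mol or less counts as about the same. For this step the calculation finds a barrier of 8.0 kcal/mol in the gas phase. The conductor-like model lowers the barrier by 1.4 kcal/mol in acetonitrile and lowers it by 0.8 kcal/mol in toluene. SMD lowers the barrier by 1.4 kcal/mol in acetonitrile and lowers it by 0.6 kcal/mol in toluene. Which of the two continuum models is used, the conductor-like one or SMD, moves the barrier by no more than 0.5 kcal/mol for either solvent. Charges are IAO charges. The labelled atoms are the boron B3, the three allyl carbons C4, C2 and C6, the aldehyde carbon C9 and its oxygen O8; at them C6-C9 and B3-O8 form, C4-B3 breaks, C2-C4 rises to a double bond, and C6-C2 and O8-C9 each drop to a single bond. Signs aside, the labelled atoms bear 0.24 e less charge at the transition state than at the reactant end of the path. Of every 100 steps computed alike whose labelled atoms bear over 0.10 e less charge, signs aside, at the transition state, acetonitrile in the conductor-like model lowers the barrier in 31, leaves it about the same in 37 and raises it in 32: this step is one of the 31 with the lower barrier; in SMD acetonitrile lowers this step's barrier.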